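I start with what is drawn. One reactant is `CC(=O)/[CH:6]=[N+:8](/C)[O-:3]`. It has a formal positive charge on N8 and a formal negative charge on O3. C6 is doubly bonded to N8 and carries an acetyl group and one hydrogen. N8 carries a methyl group.

The other reactant is `C[C:4]#[C:7]C(F)(F)F`. C4 and C7 share a triple bond. C4 carries a methyl group. C7 carries the trifluoromethyl group.

The product is `CC(=O)[C@@H:6]1[N:8](C)[O:3][C:4](C)=[C:7]1C(F)(F)F`. I trace its ring: C6, N8, O3, C4, C7, and back to C6. That is a ring of five atoms. The acetyl group is still on C6, the methyl group on C4, the trifluoromethyl group on C7.

Now I list the bonds. C6-C7 forms. O3-C4 forms. C6-N8 drops to a single bond. The triple bond between C7 and C4 is drawn as a double bond in the product. The formal charges on N8 and O3 are gone in the product.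

At the transition state the reacting atoms form a ring of five atoms, and the acetyl carbonyl group is s-trans to the reacting C6-N8 double bond.

My questions are these. Where on the path does the transition state lie? How high is the barrier? Does the path have an intermediate stop, or is it a single passage? How long are the two new bonds at chosen points along the way?

I need conventions. For the bonds, by bond order is meant the Wiberg bond order in the IAO basis, by charge the IAO charge. For the energies, barriers are counted from the complex of the two partners; unless something else is named they are given in electronic energy, in the gas phase, at B3LYP-D3(BJ)/def2-SVP.

I take the passage question at once: the path has a single stage.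

Now I walk the path from the reactant end. I pick a point on the climb and look at the two gaps, carbon to carbon and oxygen to carbon. In the calculation, at 26% of the stretch of the path in which the bonds change the electronic energy at B3LYP-D3(BJ)/def2-SVP in the gas phase is 13.1 kcal/mol above the complex of the two partners, with C6-C7 at 2.43 Å (bond order 0.14), O3-C4 at 2.27 Å (0.16).

Next I want the top. As for its place, the transition state lies at 42% of the stretch of the path in which the bonds change. On the character of that place, judged by how far the bond changes have come, the transition state is early.

How high is it? The computed path has a barrier in electronic energy above the complex of the two partners at B3LYP-D3(BJ)/def2-SVP in the gas phase that comes to 15.2 kcal/mol. A second level on the same geometry gives a barrier in electronic energy above the complex of the two partners at ωB97M-V/def2-TZVP//B3LYP-D3(BJ)/def2-SVP in the gas phase that comes to 16.6 kcal/mol.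

Beyond the top I ask where each new bond reaches its midpoint. For the carbon-carbon bond, C6-C7 is half changed at 55% of the stretch of the path in which the bonds change. For the oxygen-carbon bond, O3-C4 is half changed at 59% of that stretch.

What remains is the product end. I look at the same two bonds once more, now as ring bonds, and at the energy there: at 97% of the stretch of the path in which the bonds change the electronic energy at B3LYP-D3(BJ)/def2-SVP in the gas phase is 28.8 kcal/mol below the complex of the two partners, with C6-C7 at 1.58 Å (bond order 0.93), O3-C4 at 1.41 Å (1.02).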